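I start with the groups. In `FC(F)[C:5]([CH:10]=[C:1]=[O:9])=[O:6]` a difluoromethyl group sits on C5, next to the carbonyl oxygen O6 and to C10. C10 links C5 to the central ketene carbon C1, and O9 sits on C1. In `C[C:3]#[C:4]C` one methyl group sits on each of C3 and C4. Now the whole step as drawn: `FC(F)[C:5]([CH:10]=[C:1]=[O:9])=[O:6].C[C:3]#[C:4]C>>C[c:3]1[o:6][c:5](C(F)F)[cH:10][c:1](=[O:9])[c:4]1C`. As drawn, from left to right, this step is a [4+2] cycloaddition of an alpha-oxoketene with an alkyne to a 4H-pyran-4-one. Two new bonds must form, O6-C3 and C1-C4. The product ring has six atoms. That much I can read straight off the drawing, and I commit to it.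

What should the barrier be? The forecaster reasoned that the ketene carbon C1 would be the electrophilic end. It reasoned that the two methyl groups would raise the occupied orbital of the alkyne. The forecaster thought the difluoromethyl group would lower the empty orbital of the heterodiene. Both partners should then be tuned in the right direction. Bending the linear ketene and the linear alkyne should cost distortion energy. The forecaster judged that help and cost would balance in its estimate of the barrier.

And the reaction energy? The forecaster reasoned that two pi bonds would be exchanged for two sigma bonds. It expected the step to run downhill. It expected the delocalized, conjugated ring to add to the release.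

Now I need real energies. Barriers are counted from the separated molecules; unless something else is named they are given in electronic energy, in the gas phase, at ωB97M-V/def2-TZVP//B3LYP-D3(BJ)/def2-SVP. For this saddle point the calculation finds a 19.6 kcal/mol barrier in electronic energy above the separated molecules at ωB97M-V/def2-TZVP//B3LYP-D3(BJ)/def2-SVP in the gas phase. The blind forecast of 22.0 kcal/mol for the barrier in electronic energy above the separated molecules at ωB97M-V/def2-TZVP//B3LYP-D3(BJ)/def2-SVP in the gas phase came out 2.4 kcal/mol too high.

Next I keep the geometries and change the level. The barrier in electronic energy above the separated molecules in the gas phase, always with the saddle point and the minima on both sides as optimised at B3LYP-D3(BJ)/def2-SVP, comes to 12.4 kcal/mol at B3LYP-D3(BJ)/def2-SVP, 17.6 kcal/mol at B3LYP/6-31G(d), 13.9 kcal/mol at PBE0-D3(BJ)/def2-TZVP, 16.5 kcal/mol at ωB97X-D/def2-SVP and 19.6 kcal/mol at ωB97M-V/def2-TZVP. I take the shifts one at a time. Going from B3LYP-D3(BJ)/def2-SVP to B3LYP/6-31G(d)//B3LYP-D3(BJ)/def2-SVP, in electronic energy in the gas phase, raises the barrier, counted from the separated molecules, by 5.2 kcal/mol. Next, going from B3LYP-D3(BJ)/def2-SVP to PBE0-D3(BJ)/def2-TZVP//B3LYP-D3(BJ)/def2-SVP, in electronic energy in the gas phase, raises the barrier, counted from the separated molecules, by 1.5 kcal/mol. And going from B3LYP-D3(BJ)/def2-SVP to ωB97X-D/def2-SVP//B3LYP-D3(BJ)/def2-SVP, in electronic energy in the gas phase, raises the barrier, counted from the separated molecules, by 4.1 kcal/mol.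

Now I go to the end of the step. The path closes with a reaction energy of -50.7 kcal/mol in electronic energy between the minima at the two ends of the path at ωB97M-V/def2-TZVP//B3LYP-D3(BJ)/def2-SVP in the gas phase. I also note a reaction energy of -53.2 kcal/mol in electronic energy between the minima at the two ends of the path at B3LYP-D3(BJ)/def2-SVP in the gas phase. I then write down a reaction energy of -55.8 kcal/mol in electronic energy between the separate, relaxed molecules of the two sides at ωB97M-V/def2-TZVP//B3LYP-D3(BJ)/def2-SVP in the gas phase. The blind forecast of -58.0 kcal/mol for the reaction energy in electronic energy between the separate, relaxed molecules of the two sides at ωB97M-V/def2-TZVP//B3LYP-D3(BJ)/def2-SVP in the gas phase came out 2.2 kcal/mol too low.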